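`CC(=O)OC[C:7]1=[CH:6][C@H:3](C)[O:4]1`

One bond has to break and three have to change order between atoms that stay joined: O4-C3 breaks, O4-C7 rises to a double bond, C6-C3 rises to a double bond, and C7-C6 drops to a single bond. No bond forms between atoms that stand apart in the reactant. Written with its labels, the step is `CC(=O)OC[C:7]1=[CH:6][C@H:3](C)[O:4]1>>CC(=O)OC[C:7](/[CH:6]=[CH:3]/C)=[O:4]`.

The reactant, `CC(=O)OC[C:7]1=[CH:6][C@H:3](C)[O:4]1`, is a four-membered ring of three carbons and one oxygen, with one double bond inside the ring. Around the ring the atoms run C7, C6, C3, O4 and back to C7. C3 carries the methyl group and a hydrogen, and it is the one stereocentre of the molecule as drawn. C6 carries a hydrogen. C7 carries the acetoxymethyl group: a methylene joined through an oxygen to the acetyl carbonyl. O4 carries no substituent. The ester group has no atom in the ring, and none of its bonds stands among those that change.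

The product, `C/[CH:3]=[CH:6]/[C:7](=[O:4])COC(C)=O`, is an open chain with no ring, an unsaturated ketone. O4 is now the carbonyl oxygen on C7, and C7 links the acetoxymethyl group, which stays on it, to C6. C6 and C3 are the two carbons of the alkene, each with one hydrogen, and the methyl group stays on C3, at the end of the chain. The stereocentre at C3 is gone, and the new double bond is drawn in the (E) form. Reactant and product hold the same atoms, so the step is an isomerisation of one molecule.

For this reaction's class there is a card, counted over 54 reactions that we computed ourselves; as drawn, each is a four-electron ring opening of a 2H-oxete, and each has a path that joins its two ends; all of them are computed here along the path that forms the new stereogenic double bond in the (E) form, start from a 2H-oxete with two groups, one of them a methyl group, and have 10 to 16 non-hydrogen atoms in all. A barrier counts from the minimum at the reactant end of the path; all energies are electronic, at ωB97M-V/def2-TZVP//B3LYP-D3(BJ)/def2-SVP in the gas phase. Eight of ten barriers of the card lie between 18.9 kcal/mol and 26.8 kcal/mol; the median is 24.9 kcal/mol. How far such an estimate carries, the members show: left out in turn and given the median of the others, they are missed by 2.8 kcal/mol on the mean; for 56% of them the estimate lies within two kcal/mol. The card's estimate for this reaction, made without it, comes to 24.9 kcal/mol. Computed for this reaction itself, the barrier is 24.6 kcal/mol. That lies inside the span of the card's middle eight tenths. The estimate came out 0.3 kcal/mol too high, a miss smaller than the card's mean error of 2.8 kcal/mol. At the saddle point, O4-C3 measures 1.96 Å to 2.07 Å in eight of ten of the card's reactions, 1.98 Å by the card's estimate and 1.96 Å in the calculation. As judged by how far its bonds have changed, the saddle point is central.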